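I start with the drawn structure, `C[C:2]1=[C:5](N)C[O:9][C:1]1=O`. It is a five-membered ring. C1 is the carbonyl carbon, joined to the ring oxygen O9 and to C2. C2 carries a methyl group and is drawn with a double bond to C5. C5 carries the amino group and is joined to a methylene carbon, which is joined to O9.

Now the product, `C[C:2](=[C:1]=O)[C@@:5]1(N)C[O:9]1`. O9 sits on C5 and on the same methylene carbon, so a three-membered ring has closed. C1 has let go of O9 and is drawn with two double bonds, one to its own oxygen and one to C2.

I list the changes. C5-O9 forms. C1-O9 breaks. C5-C2 drops to a single bond. C1-C2 rises to a double bond. O9 moves from C1 to C5, across C2. At the saddle point the reacting atoms C1, C2, C5 and O9 form a ring of four atoms.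

The saddle point and the minima on both sides were optimised at B3LYP-D3(BJ)/def2-SVP. Every other level is a single point on those geometries.

Here is what I want to know. How high is the barrier? How much does the number move when the level changes? What does the dispersion term contribute?

I fix the convention: barriers are counted from the minimum at the reactant end of the path; unless something else is named they are given in electronic energy, in the gas phase, at B3LYP-D3(BJ)/def2-SVP.

I take the shifts ahead of the barriers, beginning with the dispersion term: at B3LYP-D3(BJ)/def2-SVP, in electronic energy, the D3(BJ) dispersion term moves the barrier, counted from the minimum at the reactant end of the path, by 0.1 kcal/mol, which counts as about the same.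

Then I go to the other level, and in electronic energy in the gas phase, the change from B3LYP-D3(BJ)/def2-SVP to ωB97M-V/def2-TZVP//B3LYP-D3(BJ)/def2-SVP moves the barrier, counted from the minimum at the reactant end of the path, by 1.0 kcal/mol, which counts as about the same.

Now the barriers themselves: on the geometries optimised at B3LYP-D3(BJ)/def2-SVP, the saddle point's and those of the minima on both sides, the barrier in electronic energy above the minimum at the reactant end of the path in the gas phase comes to 64.8 kcal/mol at B3LYP-D3(BJ)/def2-SVP, 64.7 kcal/mol at B3LYP/def2-SVP and 65.8 kcal/mol at ωB97M-V/def2-TZVP.

The reaction energies come next, in the same sequence of levels. At the geometry's own level the calculation gives a reaction energy of 54.2 kcal/mol in electronic energy between the minima at the two ends of the path at B3LYP-D3(BJ)/def2-SVP in the gas phase.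

With the dispersion term left out it gives a reaction energy of 53.7 kcal/mol in electronic energy between the minima at the two ends of the path at B3LYP/def2-SVP//B3LYP-D3(BJ)/def2-SVP in the gas phase.

The remaining single point gives a reaction energy of 51.2 kcal/mol in electronic energy between the minima at the two ends of the path at ωB97M-V/def2-TZVP//B3LYP-D3(BJ)/def2-SVP in the gas phase.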